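`CC(C)(C)[C@H]1C[C@H:7]2[N:2]=[N:9][C@:3]1(C)[N:6]=[N:4]2>>CC(C)(C)[C@H]1C[CH:7]=[N:2][N:9]=[C:3]1C.[N:4]#[N:6]`

`C[C@@:3]12CC[C@@H:7]([N:2]=[N:9]1)[N:4]=[N:6]2>>C[C:3]1=[N:9][N:2]=[CH:7]CC1.[N:4]#[N:6]`

The two reactions shown share their class: either one, taken from left to right as drawn, is a retro-Diels-Alder loss of dinitrogen from the bridged adduct of an azine and an alkene or allene.

The single change between the two structures is one substituent: the tert-butyl member carries a tert-butyl group on a ring carbon where the hydrogen member carries a hydrogen atom. On the left-hand side of each reaction stands one bridged bicyclic molecule, whose bridgehead carbons C3 and C7 are linked by three bridges: N9 and N2, N6 and N4, and two ring carbons. On the right-hand side stand two molecules: a six-membered ring that holds two adjacent nitrogen atoms, and dinitrogen. In both reactions C3-N6 and N4-C7 break. C3-N9 rises to a double bond, C7-N2 rises to a double bond, and N2-N9 drops to a single bond. N6-N4, a double bond on the left-hand side, is a triple bond on the right-hand side. The carbon bearing the tert-butyl group is bonded directly to C3 and is separated from C7 by a methylene carbon: the group sits next to an atom whose bonds change. On the right-hand side it stands on the same ring carbon, next to C3, which is now part of the C3-N9 double bond.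

Which member has the lower, that is the more negative, reaction energy is said only for differences above 1.0 kcal/mol; the four numbers rest on the structures optimised at B3LYP-D3(BJ)/def2-SVP, on which the harmonic frequencies are computed at the same level; neither the level nor the medium changes: each number is a reaction energy at B3LYP-D3(BJ)/def2-SVP in the gas phase; for both members the reaction energy is taken between the separate, relaxed molecules of the two sides, right-hand side less left-hand side; the conditions behind a free energy are an ideal gas at 1 atm for each molecule, and 298.15 K; two product molecules have more free motion than the one reactant had, and only the free energy counts that gain of entropy.

Taken in electronic energy, the reaction energy is -34.1 kcal/mol in the tert-butyl member's case and -32.3 kcal/mol in the hydrogen member's: the tert-butyl member is lower in reaction energy by 1.8 kcal/mol.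

For the reaction energy in free energy the calculation returns -49.6 kcal/mol for the tert-butyl member and -47.5 kcal/mol for the hydrogen member; the difference comes to 2.1 kcal/mol, and the lower value belongs to the tert-butyl member.

Run the hydrogen member's reaction forwards and the tert-butyl member's backwards, on paper: the energy of that exchange is the hydrogen member's reaction energy less the tert-butyl member's.

The step from electronic energy to free energy changes the reaction energy of the tert-butyl member by -15.5 kcal/mol and that of the hydrogen member by -15.2 kcal/mol; the difference between the two changes by 0.3 kcal/mol, from +1.8 kcal/mol to +2.1 kcal/mol.

Within the class (416 counted pairs from 385 reactions), this change of the kind of energy shifts a reaction energy by 15.3 kcal/mol and the difference within a pair by 0.2 kcal/mol, median sizes; in eight pairs out of ten the difference changes by at most 0.4 kcal/mol; for the 191 pairs that can be ranked in electronic energy, the ranking in free energy is the same in 174, reversed in none and too close to call in 17; this pair was itself counted for the class.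

On a further pair from this class, the difference in electronic energy serves as the estimate in free energy, to within 0.4 kcal/mol eight times out of ten; the ranking is kept in 174 of 191 ranked pairs; for a single reaction energy the median shift is 15.3 kcal/mol: at least twice a difference's 0.2 kcal/mol; the 0.4 kcal/mol reflects how the differences scatter, not how accurate the harmonic treatment is.

This pair: a change of 0.3 kcal/mol in the difference, within the 0.4 kcal/mol that covers eight pairs in ten; the tert-butyl member stays the lower member, in electronic energy and in free energy.

How often such an estimate holds was counted on some computed cases of the class; for further cases it may hold less often.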